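Question: which bonds change in the step `C/[N:6]=[N:2]/[O:4][C:3](N)=O>>C/[N:6]=[N+:2](/[O-:4])[C:3](N)=O`, how far does its barrier depend on the kind of calculation, and what is to be allowed for on a next step of its class?

The reactant `C/[N:6]=[N:2]/[O:4][C:3](N)=O` carries a methyl group on N6, and a double bond joins N6 to N2. N2 holds O4 by a single bond, and O4 links it to C3, the carbon of a carbamoyl group that bears a carbonyl oxygen and an amino group. No atom of the reactant carries a formal charge. The bonds that change in this step: a carbon-nitrogen bond forms and a carbon-oxygen bond breaks; the members of its class, steps that start from one molecule, drawn from two public data sets and recomputed here, share this pattern. Membership goes by the changing bonds and by which of them share an atom, not by what else the molecule bears; the largest member has 10 non-hydrogen atoms.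

C3 and N2 are both bonded to O4, so the new bond joins two atoms that share a neighbour. In this step C3-N2 forms and C3-O4 breaks, and the carbamoyl group crosses from oxygen to nitrogen. At the saddle point N2, O4 and C3 form a three-membered ring, with N6 outside it. The product `C/[N:6]=[N+:2](/[O-:4])[C:3](N)=O` has one new bond, C3-N2: N2 now bears N6, O4 and C3 and a formal positive charge, while O4, bonded to N2 alone, bears a formal negative charge.

Counted from the minimum at the reactant end of the path: electronic energies, gas phase, geometries from B3LYP-D3(BJ)/def2-SVP throughout. From B3LYP/def2-SVP to B3LYP-D3(BJ)/def2-SVP this step's barrier goes from 48.0 kcal/mol to 47.4 kcal/mol: by -0.6 kcal/mol. Its class, 120 steps computed alike, has a median of -0.8 kcal/mol for that change, with eight of ten from -1.8 kcal/mol to -0.2 kcal/mol: this step lies inside that span. The class's median move, -0.8 kcal/mol, is smaller than the allowance, so it is the allowance that counts; take the barrier at B3LYP/def2-SVP of a next step computed alike and add the median of its class; the barrier at B3LYP-D3(BJ)/def2-SVP should lie within 1.0 kcal/mol of that: of the steps counted, eight of ten or more bear that out. 0.6 kcal/mol is this step's miss with nothing added, 0.2 kcal/mol its miss with the median added (48.0 kcal/mol gives 47.2 kcal/mol, against 47.4 kcal/mol at B3LYP-D3(BJ)/def2-SVP); the second is within the allowance. This step is one of the 120 steps counted.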